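`COC(=O)[C:2]1=[CH:3][C@H:1]2[C@@H](SC)C[C@@H:4]1[O:5][C:8]2=O`

Two bonds have to break here, C1-C8 and C4-O5; keep those labels in view as you read the reaction: `COC(=O)[C:2]1=[CH:3][C@H:1]2[C@@H](SC)C[C@@H:4]1[O:5][C:8]2=O>>COC(=O)[C:2]1=[CH:4]C[C@H](SC)[CH:1]=[CH:3]1.O=[C:8]=[O:5]`. The step drawn here, read from left to right, is a retro-Diels-Alder loss of carbon dioxide from the bicyclic adduct of a 2-pyrone and an alkene.

Now take the reactant apart with me, label by label. You have a bicycle in front of you. C2 carries the ester group and is double-bonded to C3. C3 is joined to C1 and C2 is joined to C4, so C1 and C4 are the two bridgeheads. A lactone bridge runs from C4 through O5 to C8 and on to C1, and C8 also carries the carbonyl oxygen. The remaining bridge runs from C4 through a methylene carbon to the carbon with the methylthio group, which is bonded to C1. Leave out the lactone bridge and you are looking at a six-membered carbon ring. Now cross the arrow. In that ring, C1-C3 rises to a double bond, C2-C4 rises to a double bond and C3-C2 drops to a single bond, while O5-C8 rises to a double bond in the carbon dioxide that leaves.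

Before we walk the path, you need two conventions. Energies are given in electronic energy at B3LYP-D3(BJ)/def2-SVP in the gas phase, unless something else is named, and a barrier is counted from the minimum at the reactant end of the path. Also, by bond order is meant the Wiberg bond order in the IAO basis.

On the way up, look at C4-O5 and C1-C8, and you find that at 24% of the stretch of the path in which the bonds change the electronic energy at B3LYP-D3(BJ)/def2-SVP in the gas phase is 21.1 kcal/mol above the minimum at the reactant end of the path, with C1-C8 at 1.60 Å (bond order 0.83), C4-O5 at 1.87 Å (0.63).

Where does the transition state lie? The transition state comes at 50% of the stretch of the path in which the bonds change.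

How far have the bond changes come there? Judged by how far the bond changes have come at the transition state, 53% on average (under 40% early, over 60% late), the transition state is central; the per cent of the stretch says where it lies on the way, which is another measure.

And how high is that saddle? The calculation gives a barrier in electronic energy above the minimum at the reactant end of the path at B3LYP-D3(BJ)/def2-SVP in the gas phase that comes to 29.5 kcal/mol. Right beside it stands a barrier in electronic energy above the minimum at the reactant end of the path at ωB97M-V/def2-TZVP//B3LYP-D3(BJ)/def2-SVP in the gas phase that comes to 36.1 kcal/mol.

Do C4-O5 and C1-C8 change together, or one after the other? Along the path C4-O5 changes before C1-C8. The path runs in one stage.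

On the other side of the saddle, look at C1-C8 and C4-O5, and the calculation finds that at 95% of the stretch of the path in which the bonds change the electronic energy at B3LYP-D3(BJ)/def2-SVP in the gas phase is 9.6 kcal/mol above the minimum at the reactant end of the path, with C1-C8 at 2.34 Å (bond order 0.09), C4-O5 at 2.44 Å (0.03). The point at 95% of that stretch is not the path's end: its energy stands 21.0 kcal/mol above the minimum at the product end of the path. The calculation gives a reaction energy in electronic energy between the minima at the two ends of the path at B3LYP-D3(BJ)/def2-SVP in the gas phase that comes to -11.4 kcal/mol.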